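The 3-nitrophenyl member: `C[C@@:9]1(c2cccc([N+](=O)[O-])c2)[CH:8]=[CH:5][CH2:7]1>>C/[C:9](c1cccc([N+](=O)[O-])c1)=[CH:8]/[CH:5]=[CH2:7]`

The 4-methoxyphenyl member: `COc1ccc([C@@:9]2(C)[CH:8]=[CH:5][CH2:7]2)cc1>>COc1ccc(/[C:9](C)=[CH:8]\[CH:5]=[CH2:7])cc1`

One class holds both reactions shown: taken from left to right as drawn, either one is an electrocyclic ring opening of a cyclobutene.

One group changes between the two structures: the aryl group on C9 is 3-nitrophenyl in the 3-nitrophenyl member and 4-methoxyphenyl in the 4-methoxyphenyl member. Left-hand side of each reaction: a four-membered carbon ring with one double bond. Going round that ring gives C9, C8, C5, C7 and back to C9, with the double bond at C8-C5 and a methylene at C7. Right-hand side of each reaction: an open chain running C9, C8, C5, C7, with two double bonds and a methylene end at C7. The bond changes are the same for both members. C9-C7 breaks, so the ring is gone. C9-C8 rises to a double bond. C5-C7 rises to a double bond. C8-C5 drops to a single bond. The changed group stands directly on C9 on both sides, an atom whose bonds change: a ring carbon on the left, a chain end on the right. Inside that group, the nitro group is meta to the benzene carbon bonded to C9, and the methoxy group is para to it.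

A reaction energy is, for both members, the difference between the reactant and the product, each at its lowest located minimum, left-hand side subtracted from right-hand side; structures are not part of the comparison: reactants and products are the gas-phase ones in both media; the reaction energies compared are electronic ones, from the single level B3LYP-D3(BJ)/def2-SVP; two reaction energies within 1.0 kcal/mol of each other are too close to call; otherwise the more negative one is named as the lower.

In the gas phase, -15.0 kcal/mol is computed as the reaction energy of the 3-nitrophenyl member, -16.1 kcal/mol as that of the 4-methoxyphenyl member; the difference comes to 1.1 kcal/mol, and the lower value belongs to the 4-methoxyphenyl member.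

The reaction energies in a conductor-like polarizable continuum model of toluene are -15.3 kcal/mol (the 3-nitrophenyl member) and -16.3 kcal/mol (the 4-methoxyphenyl member); the two differ by 1.0 kcal/mol: too close to call.

The difference, the 4-methoxyphenyl member's reaction energy less the 3-nitrophenyl member's, is itself a reaction energy: that of a formal exchange, the 4-methoxyphenyl member's reaction run forwards and the 3-nitrophenyl member's run backwards.

The 3-nitrophenyl member's reaction energy shifts by -0.3 kcal/mol between the gas phase and the conductor-like model of toluene; the 4-methoxyphenyl member's shifts by -0.2 kcal/mol; the difference between the two changes by 0.1 kcal/mol, from -1.1 kcal/mol to -1.0 kcal/mol.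

For 177 counted pairs from 120 reactions of the class, this change of medium shifts a reaction energy by 0.4 kcal/mol and the difference within a pair by 0.2 kcal/mol, median sizes; in eight pairs out of ten the difference changes by at most 0.4 kcal/mol; a lower member can be named in the gas phase in 114 pairs: in the conductor-like model of toluene the same member is lower in 108, the other in none, and the call is too close in 6; this pair was itself counted for the class.

Looking ahead to the next pair of this class, the difference in the gas phase serves as the estimate in the conductor-like model of toluene, to within 0.4 kcal/mol eight times out of ten; in 108 of the 114 ranked pairs the lower member stays the same; one reaction energy alone shifts by 0.4 kcal/mol in the median, at least double the 0.2 kcal/mol of a difference; the counts compare one setting with the other and give no verdict on the continuum model.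

In this pair the difference changes by 0.1 kcal/mol, within the rule's 0.4 kcal/mol; and a ranking is possible in the gas phase (the 4-methoxyphenyl member lower) but not in the conductor-like model of toluene.

How often such an estimate holds was counted on some computed cases of the class; for further cases it may hold less often.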